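`COC[CH-:2][S@+:7](C)[CH:9]1CCC[CH2:5]1`

I start with what is drawn. C2 carries the negative charge and bears a methoxymethyl group. It sits on S7, the positive sulfur, which also holds a methyl group. S7 is bonded to C9, a carbon of a ring. That ring has five carbons. C5 is the ring neighbour of C9, and it holds H5. Here is the step: `COC[CH-:2][S@+:7](C)[CH:9]1CCC[CH2:5]1>>COC[CH2:2][S:7]C.C1C[CH:9]=[CH:5]C1`. The step drawn here, read from left to right, is an alpha',beta elimination of a free sulfonium ylide over five centres, the ylide carbon taking the beta hydrogen, giving an alkene and a sulfide. I commit to the bond changes. H5-C2 forms. H5-C5 breaks. C9-S7 breaks. C5-C9 rises to a double bond in the ring.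

From these structures one would expect an easy step. The forecaster reasoned that the ylide would sit high in energy with no solvent to stabilise its separated charges. It reasoned that C2 would be a strong base because the methoxymethyl group would be no acceptor. The forecaster thought the breaking sulfur-carbon bond weak and the new bond at C2 strong. The forecaster expected the small cyclic transition state to be the main cost. The forecaster weighed that cost against those gains to reach its barrier. The forecaster reasoned that the reaction would run downhill because two neutral molecules would replace a high-energy ylide.

Now I need numbers. Unless something else is named, barriers are counted from the reactant at its lowest located minimum and given in electronic energy, in the gas phase, at ωB97M-V/def2-TZVP//B3LYP-D3(BJ)/def2-SVP. The calculation gives a 20.5 kcal/mol barrier above the reactant at its lowest located minimum, in electronic energy at ωB97M-V/def2-TZVP//B3LYP-D3(BJ)/def2-SVP in the gas phase. The blind forecast of 18.0 kcal/mol for the barrier in electronic energy above the reactant at its lowest located minimum at ωB97M-V/def2-TZVP//B3LYP-D3(BJ)/def2-SVP in the gas phase was 2.5 kcal/mol too low.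

Next I go through the kinds of energy, one at a time. Adding zero-point energy, I reach a 17.7 kcal/mol barrier above the reactant at its lowest located minimum, in electronic energy with zero-point energy at ωB97M-V/def2-TZVP//B3LYP-D3(BJ)/def2-SVP in the gas phase. Enthalpy stands at a 17.5 kcal/mol barrier above the reactant at its lowest located minimum, in enthalpy at ωB97M-V/def2-TZVP//B3LYP-D3(BJ)/def2-SVP in the gas phase. The free energy of activation is the free-energy gap between the saddle point and the reactant, the quantity that governs the rate of the step. The harmonic treatment gives an 18.0 kcal/mol barrier above the reactant at its lowest located minimum, in free energy (harmonic, 1 atm) at ωB97M-V/def2-TZVP//B3LYP-D3(BJ)/def2-SVP in the gas phase. Grimme's treatment of the low modes gives a 17.8 kcal/mol barrier above the reactant at its lowest located minimum, in free energy (low modes after Grimme, 1 atm) at ωB97M-V/def2-TZVP//B3LYP-D3(BJ)/def2-SVP in the gas phase. On the molar standard state I have an 18.0 kcal/mol barrier above the reactant at its lowest located minimum, in free energy (harmonic, 1 M) at ωB97M-V/def2-TZVP//B3LYP-D3(BJ)/def2-SVP in the gas phase. Its low-mode partner is a 17.8 kcal/mol barrier above the reactant at its lowest located minimum, in free energy (low modes after Grimme, 1 M) at ωB97M-V/def2-TZVP//B3LYP-D3(BJ)/def2-SVP in the gas phase.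

Now I hold the structures fixed and change the method. Keeping the structures of the saddle point and of the minima on both sides as B3LYP-D3(BJ)/def2-SVP gave them, the barrier in electronic energy above the reactant at its lowest located minimum in the gas phase is 11.9 kcal/mol at B3LYP-D3(BJ)/def2-SVP, 16.3 kcal/mol at M06-2X/6-31G(d), 19.2 kcal/mol at M06-2X/def2-TZVP and 20.5 kcal/mol at ωB97M-V/def2-TZVP. I take two of those changes against the level of the geometry. In electronic energy in the gas phase, the change from B3LYP-D3(BJ)/def2-SVP to M06-2X/6-31G(d)//B3LYP-D3(BJ)/def2-SVP raises the barrier, counted from the reactant at its lowest located minimum, by 4.4 kcal/mol. In electronic energy in the gas phase, the change from B3LYP-D3(BJ)/def2-SVP to M06-2X/def2-TZVP//B3LYP-D3(BJ)/def2-SVP raises the barrier, counted from the reactant at its lowest located minimum, by 7.3 kcal/mol.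

Solvent is the last thing I vary. I take acetonitrile, then toluene. Going from the gas phase to a conductor-like polarizable continuum model of acetonitrile at B3LYP-D3(BJ)/def2-SVP, in electronic energy, moves the barrier, counted from the reactant at its lowest located minimum, by 0.2 kcal/mol: the two values count as about the same. Going from the gas phase to the SMD (solvation model based on density) continuum model of acetonitrile at B3LYP-D3(BJ)/def2-SVP, in electronic energy, moves the barrier, counted from the reactant at its lowest located minimum, by 0.0 kcal/mol: the two values count as about the same. Going from the gas phase to a conductor-like polarizable continuum model of toluene at B3LYP-D3(BJ)/def2-SVP, in electronic energy, moves the barrier, counted from the reactant at its lowest located minimum, by 0.1 kcal/mol: the two values count as about the same. Going from the gas phase to the SMD (solvation model based on density) continuum model of toluene at B3LYP-D3(BJ)/def2-SVP, in electronic energy, moves the barrier, counted from the reactant at its lowest located minimum, by 0.2 kcal/mol: the two values count as about the same.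

I finish on where the step leads. The path ends with a reaction energy that comes to -29.7 kcal/mol between the minima at the two ends of the path, in electronic energy at ωB97M-V/def2-TZVP//B3LYP-D3(BJ)/def2-SVP in the gas phase. The same path has a reaction energy that comes to -33.7 kcal/mol between the minima at the two ends of the path, in electronic energy at B3LYP-D3(BJ)/def2-SVP in the gas phase. The products stand at a reaction energy that comes to -24.4 kcal/mol between the separate, relaxed molecules of the two sides, in electronic energy at ωB97M-V/def2-TZVP//B3LYP-D3(BJ)/def2-SVP in the gas phase. The blind forecast of -28.0 kcal/mol for the reaction energy in electronic energy between the separate, relaxed molecules of the two sides at ωB97M-V/def2-TZVP//B3LYP-D3(BJ)/def2-SVP in the gas phase was 3.6 kcal/mol too low.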